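The forecaster could see the drawn structures, the two partners and the bonds that change. It could see no energy and no length from any calculation. The drawing before it was this: `c1c(Nc2c3c([n:7]cn2)n(C)cn3)cccc1.[CH2:1]([Br:8])C=C>>C([CH2:1][n+:7]1c2n(cnc2c(nc1)Nc1ccccc1)C)=C.[Br-:8]`.

What happens here is a displacement of halide from an alkyl halide by the ring nitrogen of a pyridine-type ring.

On the left stand two neutral molecules, and on the right stand a cation and a bromide anion. N7 is a ring nitrogen of the substrate, and C1 is the methylene carbon of the allyl bromide that bears Br8. N7-C1 forms and C1-Br8 breaks.

How high should the barrier be? The forecaster reasoned that two neutral molecules would become an ion pair. It reasoned that only the pair's own attraction would steady that charge, which should make the barrier considerably high. The forecaster thought that the vinyl group next to C1 would lower the barrier. It expected further help from the anilino group and the large, polarizable purine. It judged that N7 would be less basic than a pyridine nitrogen, and it expected that to raise the barrier.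

What should the two bonds look like at the transition state? The forecaster reasoned that the bromide would have to carry real charge there, so C1-Br8 should be strongly stretched. It expected N7-C1 to stand longer than in the product. The forecaster argued that the allylic carbon would tolerate a longer distance to N7. It thought that the neighbouring N-methyl group would keep N7 from closing in.

The source of both geometries and energies is a neural network potential named OrbMol v2. The scale is gas-phase electronic energy, from the isolated molecules, save where noted.

How high is the barrier, then? The step as computed has a 27.5 kcal/mol barrier. The blind forecast of 20.0 kcal/mol for the barrier lies 7.5 kcal/mol under the calculated value. The barrier comes from one starting conformer.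

What does the saddle point look like? The computed structure has an angle N7-C1-Br8 of 161° in the transition structure. Charges and Wiberg bond orders are those of GFN2-xTB. The two changing bonds come out with a bond order of 0.37 for N7-C1 in the transition state and a bond order of 0.42 for C1-Br8.

How long are these bonds? For the carbon-bromine bond the computation yields C1-Br8 at 1.96 Å at the path's reactant end and C1-Br8 at 2.59 Å at the transition state. The guess of 2.50 Å for C1-Br8 is 0.09 Å shorter than the calculated value.

The carbon-nitrogen bond remains. The computed structures give N7-C1 at 1.48 Å in the path's last minimum and N7-C1 at 1.94 Å in the transition structure. The guess of 2.05 Å for N7-C1 is 0.11 Å longer than the calculated value. The potential was built to copy ωB97M-V in def2-TZVPD.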